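On the board we have one open chain: a carbon bearing an amino group and a hydroxyl group, joined through a secondary amine to a second amino-bearing carbon, which in turn carries an amino-substituted vinyl group.

`C=[C:7](N)[CH:5](N)[NH:4][CH:6](N)O>>N[C-:6](O)/[NH+:4]=[CH:5]/N.C=[CH:7]N`

The chain comes apart into two molecules, an enamine and a fragment drawn with formal charges on neighbouring nitrogen and carbon. C7-H6 forms, C6-H6 breaks, C5-C7 breaks and N4-C5 goes from a single to a double bond. For the far side of the saddle point we keep in mind that at the product end of the path the product molecules lie side by side in one complex.

The Wiberg bond orders (IAO basis, at B3LYP-D3(BJ)/def2-SVP) of some of the bonds that change, each at the reactant end of the path, at the transition state and at the product end: C7-H6 0.00, 0.67, 0.93; C6-H6 0.90, 0.26, 0.01; C5-C7 0.95, 0.33, 0.01; C6-N4 0.99, 1.10, 1.35.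

H6 leaves the carbon with the hydroxyl group and arrives at the inner carbon of the vinyl group while that carbon parts from C5, and in the calculation none of the bonds that form or break is clearly ahead at the transition state: each has gone through 66% to 72% of its change in bond order.

The transition state has a single imaginary frequency of 492i cm-1; of the stretching of the three forming and breaking bonds in that mode C6-H6 makes up the largest share, 47%.

The IAO charges on the named atoms, at B3LYP-D3(BJ)/def2-SVP, in e, again at the reactant end of the path, the transition state and the product end: C6 0.30, 0.21, 0.24; H6 0.07, 0.10, 0.14; C7 0.09, -0.02, -0.01; C5 0.10, 0.04, -0.19; N4 -0.42, -0.26, -0.15.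

C7 is the vinyl carbon that carries the amino group; it is the atom that accepts H6, and on the way to the transition state C7 has become more negative by 0.11 e: the largest such shift among the named atoms. C7 is no end of C6-H6, yet it is the atom to which H6 is passing. N4 is the secondary amine nitrogen bridging C6 and C5, drawn with a positive formal charge in the product, and among the named atoms N4 has become more positive by 0.16 e on the way to the transition state, more than any other. N4 sits next to C6-H6, bonded directly to C6.

Summed without regard to sign, the charge on the named atoms is smaller at the transition state than at either end of the path.

For the passage of H6 across and the release of the enamine, we read from the computed path a 74.1 kcal/mol barrier in electronic energy above the minimum at the reactant end of the path at ωB97M-V/def2-TZVP//B3LYP-D3(BJ)/def2-SVP in the gas phase.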